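`[CH2:6]=[CH:2][CH:3]=[CH2:8].O=C1CCC[C:1](Cl)=[CH:9]1`

Two new carbon-carbon bonds have to be made here: C6-C9 forms and C8-C1 forms. Nothing is cut outright. The butadiene `[CH2:6]=[CH:2][CH:3]=[CH2:8]` brings the two methylene ends, C6 and C8, and the chloro enone `O=C1CCC[C:1](Cl)=[CH:9]1` brings its ring double bond, C9-C1. C1 is the carbon that carries the chlorine. C9 is the carbon next to the carbonyl group. Around the new bonds the double bonds are reshuffled. C6-C2 drops to a single bond, C3-C8 drops to a single bond, and C9-C1 drops to a single bond. In the middle of the old diene, C2-C3 rises to a double bond. Written out whole, the change is `[CH2:6]=[CH:2][CH:3]=[CH2:8].O=C1CCC[C:1](Cl)=[CH:9]1>>O=C1CCC[C@:1]2(Cl)[CH2:8][CH:3]=[CH:2][CH2:6][C@H:9]12`.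

The product `O=C1CCC[C@:1]2(Cl)[CH2:8][CH:3]=[CH:2][CH2:6][C@H:9]12` has two six-membered rings joined along C1-C9. One is the old cyclohexanone ring, the other is the new cyclohexene ring. The chlorine now stands on a ring-fusion carbon, and the hydrogen of C9 stands on the other one.

The fork lies in the approach of the two molecules, since the bonds are the same on both sides. In each case the reacting atoms C6, C2, C3, C8, C1 and C9 form a ring of six atoms at the transition state. One arrangement goes by the name endo, the other by the name exo. The drawn product is the same for both.

For somebody planning this cycloaddition, the open questions are plain ones. How far have C6-C9 and C8-C1 come at each saddle point? Does the charge on the four bonding carbons tell the two arrangements apart? How high is each barrier, counted from the same pair of free molecules? And does the energy of reaction separate the two paths?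

The bonds and the charges come before the energies, and a word on the bookkeeping belongs here: bond orders are Wiberg bond orders in the IAO basis and charges are IAO charges, at B3LYP-D3(BJ)/def2-SVP. On the position of the saddle point along the way from reactants to product, the transition state is early in both paths. Set side by side atom by atom and bond by bond, the two paths are about the same in the share of its change in bond order that C6-C9 has made, the share of its change in bond order that C8-C1 has made, the charge on C6, the charge on C8, the charge on C9 and the charge on C1, all at the transition state.

Next the heights. As a convention for every energy below, the level is ωB97M-V/def2-TZVP//B3LYP-D3(BJ)/def2-SVP in the gas phase and the energies are given in electronic energy, unless something else is named; a barrier is counted from the separated molecules. In the calculation, the barrier in electronic energy above the separated molecules at ωB97M-V/def2-TZVP//B3LYP-D3(BJ)/def2-SVP in the gas phase on the endo path, 24.5 kcal/mol, and that on the exo path, 24.8 kcal/mol, are about the same. Put as a gap between the two approaches, the barrier in electronic energy above the separated molecules at ωB97M-V/def2-TZVP//B3LYP-D3(BJ)/def2-SVP in the gas phase of the exo path and that of the endo path lie 0.3 kcal/mol apart, which counts as about the same.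

What does the level used for the geometries say by itself about the same two saddle points? There, the barrier in electronic energy above the separated molecules at B3LYP-D3(BJ)/def2-SVP in the gas phase on the endo path, 17.7 kcal/mol, and that on the exo path, 18.3 kcal/mol, are about the same.

The last question was what the system gets back once both bonds are closed. For the two sides of the equation, the reaction energy in electronic energy between the separate, relaxed molecules of the two sides at ωB97M-V/def2-TZVP//B3LYP-D3(BJ)/def2-SVP in the gas phase on the endo path, -44.2 kcal/mol, and that on the exo path, -43.6 kcal/mol, are about the same.

That leaves the choice between the two arrangements, and on the computed barriers the endo path and the exo path lie too close to name a winner.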